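First thought on seeing `CN(C)C(=O)[CH-:2][S@+:9](C)[CH2:8][CH:5]=[CH2:6]>>CN(C)C(=O)[C@H:2]([CH2:6][CH:5]=[CH2:8])[S:9]C`: the forecaster reasoned that a charge-separated reactant should collapse to a neutral molecule.

Reading the drawing for myself. C2 carries the negative charge and is bonded to the amide carbonyl carbon and to S9. The amide nitrogen has two methyl groups. S9 carries the positive charge, a methyl group and C8. C8 is joined to C5, and C5 is double-bonded to the terminal carbon C6. As drawn, C6-C2 forms and C8-S9 breaks, so one bond forms and one breaks. C5-C8 rises to a double bond and C6-C5 drops to a single bond. In the product S9 is a neutral sulfur on C2, still with its methyl group.

As drawn, from left to right, this step is a [2,3]-sigmatropic rearrangement of an allylic sulfonium or ammonium ylide.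

Back to the forecast. The forecaster reasoned that a new carbon-carbon sigma bond in place of a weaker carbon-sulfur bond should make the step very exothermic. That energy release should pull the transition state toward the reactant side, with the forming and breaking bonds both still long. The forecaster argued that the amide group would temper the nucleophilicity of C2 and would raise the barrier somewhat. Conjugation with the carbonyl would have to be partly given up as C2 pyramidalises. Sulfur should be a good leaving group here, and the carbon-sulfur bond should stretch easily. The forecaster concluded that the transition state would be early. It guessed a number for the barrier and a length for each of C6-C2 and C8-S9.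

Now the calculation. The saddle point comes with a single imaginary frequency of 216i cm-1. Looking at that motion, C6-C2 makes up 53% of the stretching of the two forming and breaking bonds in the imaginary mode, while C8-S9 makes up 47% of the stretching of the two forming and breaking bonds in the imaginary mode.

Start with the bond that breaks. The optimised reactant has C8-S9 at 1.96 Å at the reactant end of the path, and the saddle point has C8-S9 at 2.31 Å at the transition state. The forecast of 2.35 Å for C8-S9 came out 0.04 Å too long, which counts as a hit.

Next the bond that forms. The product has C6-C2 at 1.54 Å at the product end of the path, and the saddle point has C6-C2 at 2.67 Å at the transition state. The forecast of 2.25 Å for C6-C2 came out 0.42 Å too short.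

Lengths alone leave the electrons out, so on to bonding. For the record, by bond order is meant the Wiberg bond order in the IAO basis, by charge the IAO charge, at B3LYP-D3(BJ)/def2-SVP. The saddle point carries C6-C2 with a bond order of 0.21 at the transition state and C8-S9 with a bond order of 0.43. Along the carbon chain stand C5-C8 with a bond order of 1.33 and C6-C5 with a bond order of 1.65.

Charges, taken atom by atom. For the sulfur there is 0.74 e on S9 at the reactant end of the path, then 0.56 e on S9 at the transition state. For the carbon next to the carbonyl there is -0.61 e on C2 at the reactant end of the path, then -0.49 e on C2 at the transition state.

How far has each bond come? In the calculation, C6-C2 has covered 16% of the way to its product bond order, and C8-S9 has covered 41% of the way to its product bond order. Taking the pair, on average the two forming and breaking bonds stand at 28% of their change in bond order. On the position of the saddle point along the path, the blind forecast that the transition state would be early holds: the transition state is early. At the transition state, C6-C2 is less advanced than C8-S9, and along the path C8-S9 changes before C6-C2. The path has a single stage, with a synchronicity of 0.57 at the transition state.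

Energies come at the end of these notes: what follows is enthalpy at ωB97M-V/def2-TZVP on geometries from B3LYP-D3(BJ)/def2-SVP in the gas phase wherever nothing else is named, with each barrier counted from the reactant at its lowest located minimum. The whole step has a reaction energy in enthalpy between the separate, relaxed molecules of the two sides at ωB97M-V/def2-TZVP//B3LYP-D3(BJ)/def2-SVP in the gas phase that comes to -35.3 kcal/mol.

Two side notes on the climb. Going from the gas phase to the SMD (solvation model based on density) continuum model of acetonitrile at B3LYP-D3(BJ)/def2-SVP, in electronic energy, lowers the barrier, counted from the reactant at its lowest located minimum, by 1.6 kcal/mol. Going from the gas phase to the SMD (solvation model based on density) continuum model of toluene at B3LYP-D3(BJ)/def2-SVP, in electronic energy, lowers the barrier, counted from the reactant at its lowest located minimum, by 1.1 kcal/mol.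

Now the height of the climb itself: keeping the structures of the saddle point and of the minima on both sides as B3LYP-D3(BJ)/def2-SVP gave them, the barrier in enthalpy above the reactant at its lowest located minimum in the gas phase is 6.3 kcal/mol at B3LYP-D3(BJ)/def2-SVP, 10.2 kcal/mol at M06-2X/6-31G(d), 9.6 kcal/mol at PBE0-D3(BJ)/def2-TZVP, 11.5 kcal/mol at ωB97X-D/def2-SVP and 13.0 kcal/mol at ωB97M-V/def2-TZVP. The blind forecast of 14.0 kcal/mol for the barrier in enthalpy above the reactant at its lowest located minimum at ωB97M-V/def2-TZVP//B3LYP-D3(BJ)/def2-SVP in the gas phase came out 1.0 kcal/mol too high, which counts as a hit.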